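`Cl[c:9]1o[cH:3][cH:2][cH:1]1.Fc1cccc([CH:6]=[O:7])c1`

Look at the ring, all of you: at the transition state the reacting atoms C9, C1, C2, C3, O7 and C6 form a ring of six atoms, and the shape is endo. Here is the step as drawn: `Cl[c:9]1o[cH:3][cH:2][cH:1]1.Fc1cccc([CH:6]=[O:7])c1>>Fc1cccc([C@@H:6]2[C@@:9]3(Cl)O[C@H:3]([CH:2]=[CH:1]3)[O:7]2)c1`. As drawn, from left to right, this step is a hetero-Diels-Alder reaction of a diene with a heterodienophile.

What can you read off the structures? C9 carries the chlorine, and C6 is the aldehyde carbon on the fluorinated benzene ring. Two bonds form, C9-C6 and C3-O7. C6-O7 drops to a single bond. C9-C1 drops to a single bond, and C2-C3 drops to a single bond. In the same step C1-C2 rises to a double bond.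

Where do the structures come from? The saddle point and the minima on both sides were optimised at B3LYP-D3(BJ)/def2-SVP, and every other level here is a single point on those structures. So your questions are these: how high is the barrier at each level, what is the reaction energy, and how far does each barrier lie from the one at the geometry's own level?

A word on the energies: what follows is electronic energy at B3LYP-D3(BJ)/def2-SVP in the gas phase, with each barrier counted from the separated molecules, wherever nothing else is named. For the starting level, the calculation arrives at a barrier of 22.0 kcal/mol at B3LYP-D3(BJ)/def2-SVP in the gas phase, in electronic energy, above the separated molecules. Beside it stands a reaction energy of 5.9 kcal/mol at B3LYP-D3(BJ)/def2-SVP in the gas phase, in electronic energy, between the separate, relaxed molecules of the two sides.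

Now take B3LYP/6-31G(d). What do you find there? You find a barrier of 29.9 kcal/mol at B3LYP/6-31G(d)//B3LYP-D3(BJ)/def2-SVP in the gas phase, in electronic energy, above the separated molecules. The step then carries a reaction energy of 13.0 kcal/mol at B3LYP/6-31G(d)//B3LYP-D3(BJ)/def2-SVP in the gas phase, in electronic energy, between the separate, relaxed molecules of the two sides. Set against B3LYP-D3(BJ)/def2-SVP, B3LYP/6-31G(d)//B3LYP-D3(BJ)/def2-SVP raises the barrier, counted from the separated molecules, by 7.9 kcal/mol; both barriers are in electronic energy in the gas phase.

Next comes B3LYP-D3(BJ)/def2-TZVP. How high is the saddle point now? Here you read a barrier of 25.9 kcal/mol at B3LYP-D3(BJ)/def2-TZVP//B3LYP-D3(BJ)/def2-SVP in the gas phase, in electronic energy, above the separated molecules. With it goes a reaction energy of 10.4 kcal/mol at B3LYP-D3(BJ)/def2-TZVP//B3LYP-D3(BJ)/def2-SVP in the gas phase, in electronic energy, between the separate, relaxed molecules of the two sides. Set against B3LYP-D3(BJ)/def2-SVP, B3LYP-D3(BJ)/def2-TZVP//B3LYP-D3(BJ)/def2-SVP raises the barrier, counted from the separated molecules, by 3.9 kcal/mol; both barriers are in electronic energy in the gas phase.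

Turn now to ωB97X-D/def2-TZVP. This calculation yields a barrier of 26.9 kcal/mol at ωB97X-D/def2-TZVP//B3LYP-D3(BJ)/def2-SVP in the gas phase, in electronic energy, above the separated molecules. The two sides stand at a reaction energy of 5.7 kcal/mol at ωB97X-D/def2-TZVP//B3LYP-D3(BJ)/def2-SVP in the gas phase, in electronic energy, between the separate, relaxed molecules of the two sides. Set against B3LYP-D3(BJ)/def2-SVP, ωB97X-D/def2-TZVP//B3LYP-D3(BJ)/def2-SVP raises the barrier, counted from the separated molecules, by 4.9 kcal/mol; both barriers are in electronic energy in the gas phase.

And the remaining level, ωB97M-V/def2-TZVP? There the saddle point comes out with a barrier of 23.0 kcal/mol at ωB97M-V/def2-TZVP//B3LYP-D3(BJ)/def2-SVP in the gas phase, in electronic energy, above the separated molecules. Its partner is a reaction energy of 0.7 kcal/mol at ωB97M-V/def2-TZVP//B3LYP-D3(BJ)/def2-SVP in the gas phase, in electronic energy, between the separate, relaxed molecules of the two sides. Set against B3LYP-D3(BJ)/def2-SVP, ωB97M-V/def2-TZVP//B3LYP-D3(BJ)/def2-SVP moves the barrier, counted from the separated molecules, by 1.0 kcal/mol: the two values count as about the same; both barriers are in electronic energy in the gas phase.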